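What sits on the reacting atoms in the drawing: `O=C(n1c2cc[n:6]cc2oc1=O)NCCCCc1ccccc1.C[CH2:8][Br:7]>>c12c(n(C(=O)NCCCCc3ccccc3)c(o2)=O)cc[n+:6](c1)[CH2:8]C.[Br-:7]`. N6 lies in the six-membered ring of the substrate, between two ring carbons that each carry a hydrogen. One of those neighbours is bonded to the fused carbon bearing the ring oxygen. The five-membered ring also holds a carbonyl group and a nitrogen, and that nitrogen carries an acyl side chain ending in a phenyl ring. C8 is the methylene carbon of the bromoethane, with a methyl group and Br7 on it. N6-C8 has to form and C8-Br7 has to break, and the product side shows a positively charged ring nitrogen and a bromide ion.

The step is a substitution of halide by a pyridine-type nitrogen.

The forecaster reasoned that two neutral molecules becoming an ion pair would make the climb steep. It expected a late and strongly charge-separated transition state. The forecaster argued that N6 would be a weakened pyridine-type centre. The fused carbamate and the acyl group should drain the ring of electron density, and the ring oxygen should withdraw inductively. A poorer nucleophile would raise the barrier. The forecaster thought the methyl group on C8 would raise it a little further. Bromide as a good leaving group should offset part of this. For the late structure, the forecaster expected the carbon-bromine bond to be stretched well beyond its normal length. It expected the forming bond to be fairly short but clearly longer than the final bond, and it mistakenly reasoned that the poorer nucleophile should keep it from being any shorter, whereas by the Hammond postulate a poorer nucleophile gives a later transition state with a shorter forming bond.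

Breaking bond now. The reactant side has a C8-Br7 length of 1.96 Å in the path's first minimum, and the computed saddle point has C8-Br7 measuring 2.55 Å in the transition state. The guess of 2.52 Å for C8-Br7 turned out 0.03 Å too short.

Over to the forming bond: the same saddle point shows N6-C8 at 1.94 Å at the transition state, beside an N6-C8 separation of 1.50 Å at the path's product end. The blind guess of 2.00 Å for N6-C8 in the transition structure ended up 0.06 Å too long.

What do the bond orders say? Bond orders (Wiberg) and charges were computed with GFN2-xTB. The saddle point carries an N6-C8 bond order of 0.35 in the transition structure and a C8-Br7 bond order of 0.52.

Which partner gives electrons? The substrate has given up charge at the transition state, and the bromoethane has taken up charge at the saddle point.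

Now the height of the step. The zero is the complex of the two partners, in gas-phase electronic energy, unless noted. The structures and energies come from the neural network potential OrbMol v2. For this step the calculation gives a barrier that comes to 32.2 kcal/mol. The blind forecast of 31.0 kcal/mol for the barrier came out 1.2 kcal/mol too low. The barrier rests on a single initial conformer. The potential was trained to match ωB97M-V with def2-TZVPD.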